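`C[N:4]=[N+:6]=[N-:3].C[C:2]([N+](=O)[O-])=[CH2:7]>>C[N:4]1[N:6]=[N:3][CH2:7][C@:2]1(C)[N+](=O)[O-]`

`N#Cc1cccc([N:4]=[N+:6]=[N-:3])c1.C[C:2]([N+](=O)[O-])=[CH2:7]>>C[C@:2]1([N+](=O)[O-])[N:4](c2cccc(C#N)c2)[N:6]=[N:3][CH2:7]1`

The two reactions shown share their class: either one, taken from left to right as drawn, is a 1,3-dipolar cycloaddition of an azide to an alkene.

One change between the two drawings: the group on N4 is a methyl group in the methyl member and a 3-cyanophenyl ring in the 3-cyanophenyl member. Left-hand side of each reaction, two molecules. One is the azide, its nitrogen chain running N4, N6, N3, with a formal plus on N6 and a formal minus on N3. The other is the alkene, the same molecule in both members: C2 carries a methyl group and a nitro group, and C7 is the methylene end, double-bonded to C2. Right-hand side of each, one molecule: a ring of five atoms, running N4, N6, N3, C7, C2 and back to N4. Two bonds form, both new on the right: N4-C2 and N3-C7. C2-C7 drops to a single bond, and so does N4-N6. The formal charges on N6 and N3 are gone on the right. Now the changed group. It sits directly on N4, an atom whose bonds change, on both sides of the arrow. On the right, N4 is a ring atom bonded to C2 and N6 as well as to that group. In the 3-cyanophenyl member the cyano group lies further off, on the ring carbon meta to the one bonded to N4.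

The four numbers rest on the structures optimised at B3LYP-D3(BJ)/def2-SVP; neither the kind of energy nor the medium changes: each number is an electronic reaction energy in the gas phase; reaction energies are ranked with their signs, the more negative being the lower, and not ranked at 1.0 kcal/mol or less apart; right-hand side less left-hand side, taken between the separate, relaxed molecules of the two sides: that is either member's reaction energy.

The reaction energies at B3LYP-D3(BJ)/def2-SVP are -29.8 kcal/mol (the methyl member) and -26.7 kcal/mol (the 3-cyanophenyl member); the difference comes to 3.1 kcal/mol, and the lower value belongs to the methyl member.

For the reaction energy at ωB97M-V/def2-TZVP the calculation returns -32.9 kcal/mol for the methyl member and -29.6 kcal/mol for the 3-cyanophenyl member, so that the methyl member lies 3.3 kcal/mol lower.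

The 3-cyanophenyl member's reaction energy less the methyl member's equals the energy of an exchange on paper, in which the 3-cyanophenyl member's reaction runs forwards and the methyl member's backwards.

The shifts from B3LYP-D3(BJ)/def2-SVP to ωB97M-V/def2-TZVP are -3.1 kcal/mol (the methyl member) and -2.9 kcal/mol (the 3-cyanophenyl member); the difference was +3.1 kcal/mol and becomes +3.3 kcal/mol: a change of 0.2 kcal/mol.

For 490 pairs from 505 reactions of the class, by size, reaction energies shift by 2.9 kcal/mol in the median and differences change by 0.4 kcal/mol; eight in ten differences change by no more than 0.9 kcal/mol; a lower member is named at B3LYP-D3(BJ)/def2-SVP in 350 pairs; at ωB97M-V/def2-TZVP that member stays lower in 297, gives way in 3, and the call is too close in 50; this pair was itself counted.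

Given a further pair from this class, the difference at B3LYP-D3(BJ)/def2-SVP serves as the estimate at ωB97M-V/def2-TZVP, to within 0.9 kcal/mol eight times out of ten; the lower member stays the lower in 297 of 350 pairs that can be ranked; the 0.4 kcal/mol of a difference compares with 2.9 kcal/mol for a reaction energy on its own: at least double; what is measured is the change of level, not the error of either level.

Carried over unchanged, this pair's difference would be off by 0.2 kcal/mol, within the 0.9 kcal/mol allowed; the ranking is the same both times: the methyl member lies lower at B3LYP-D3(BJ)/def2-SVP and at ωB97M-V/def2-TZVP.

How often such an estimate holds was counted on some computed cases of the class; for further cases it may hold less often.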